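Start at the reactant end of the path, where every bond stands as drawn in `C/[N:2]=[C:3](\c1ccccc1Cl)[O:4][c:1]1ccccc1`. Read it as you read any substrate. C3 is the central carbon. It carries a chlorophenyl group, it has a double bond to N2, and it has a single bond to O4. N2 bears a methyl group besides its link to C3. O4 ties C3 to C1, and C1 is one carbon of an unsubstituted phenyl ring. So the phenyl ring starts out on oxygen, and the nitrogen holds only the methyl group and C3.

Written out with its labels, the step is `C/[N:2]=[C:3](\c1ccccc1Cl)[O:4][c:1]1ccccc1>>C[N:2]([C:3](c1ccccc1Cl)=[O:4])[c:1]1ccccc1`. The step drawn here, read from left to right, is a Chapman rearrangement.

Compare the two sides atom by atom. The phenyl ring has moved from O4 to N2, with C1 as the carbon that changes partner. So C1-N2 forms and C1-O4 breaks. On the drawing, O4-C3 rises to a double bond and C3-N2 drops to a single bond. The right-hand side reads `C[N:2]([C:3](=[O:4])c1ccccc1Cl)[c:1]1ccccc1`, an amide. The chlorophenyl group stays on C3, the methyl group stays on N2, and nothing on the chlorophenyl ring changes.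

The drawing tells us which bonds are involved. It leaves open what the move costs and where on the way the transition state sits. Those answers have to come from the calculation.

Throughout, energies are given in electronic energy at B3LYP-D3(BJ)/def2-SVP in the gas phase, unless something else is named, and a barrier is counted from the minimum at the reactant end of the path, and bond orders are Wiberg bond orders in the IAO basis.

The atoms to watch are C1, N2 and O4, and the two bonds to read are C1-N2 and C1-O4. At 1% of the stretch of the path in which the bonds change the electronic energy at B3LYP-D3(BJ)/def2-SVP in the gas phase is 19.0 kcal/mol above the minimum at the reactant end of the path, with C1-N2 at 2.24 Å (bond order 0.06), C1-O4 at 1.43 Å (0.92).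

Next comes the top of the climb. Where does the transition state lie? The transition state lies at 47% of the stretch of the path in which the bonds change. How high does it stand? The climb to it comes out as a 40.9 kcal/mol barrier in electronic energy above the minimum at the reactant end of the path at B3LYP-D3(BJ)/def2-SVP in the gas phase, beside a 42.1 kcal/mol barrier in electronic energy above the minimum at the reactant end of the path at ωB97M-V/def2-TZVP//B3LYP-D3(BJ)/def2-SVP in the gas phase. How far have the bond changes come at that point? Judged by how far the bond changes have come, the transition state is central. The path runs in one stage.

Then read C1-N2 and C1-O4 once more, on the product side of the transition state. At 98% of the stretch of the path in which the bonds change the electronic energy at B3LYP-D3(BJ)/def2-SVP in the gas phase is 4.6 kcal/mol above the minimum at the reactant end of the path, with C1-N2 at 1.50 Å (bond order 0.94), C1-O4 at 2.20 Å (0.05). The point at 98% of that stretch is not the path's end: its energy stands 23.4 kcal/mol above the minimum at the product end of the path. The step as a whole has a -18.8 kcal/mol reaction energy in electronic energy between the minima at the two ends of the path at B3LYP-D3(BJ)/def2-SVP in the gas phase.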